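Notes to self on this one, starting with what sits at the reacting atoms. One partner is methylketene, `C[CH:3]=[C:9]=O`. C3 carries a methyl group and one hydrogen and is double-bonded to C9. C9 carries no substituent at all: it has that double bond to C3 and a second double bond to its own oxygen. The other partner is a difluorobenzaldehyde, `Fc1cc(F)cc([CH:5]=[O:7])c1`. C5 is the formyl carbon, with one hydrogen and the aryl ring on it, and O7 is the formyl oxygen, bonded to C5 alone. The ring has two fluorines, both meta to the ring carbon that holds C5, and the two positions ortho to that carbon hold hydrogens.

Now the bonds. C3-C5 forms, joining the methyl-bearing carbon to the formyl carbon, and C9-O7 forms, joining the central ketene carbon to the aldehyde oxygen. C3-C9 drops to a single bond, and C5-O7 drops to a single bond. The oxygen already on C9 stays double-bonded to it.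

The product is `C[C@H:3]1[C:9](=O)[O:7][C@@H:5]1c1cc(F)cc(F)c1`, a four-membered cyclic ester. Going round its ring, the atoms are C3, C9, O7, C5 and back to C3. The methyl group stays on C3, beside its hydrogen. C9 is now the ester carbonyl carbon, and O7 is the ring oxygen between C9 and C5. C5 keeps its hydrogen and the difluorophenyl ring, with both fluorines where they were. C3 and C5 are ring neighbours, so the methyl group and the aryl ring stand on adjacent ring carbons, and both of these carbons are stereocentres as drawn. Every atom of the two partners ends up in this one product.

A card of this reaction's class is counted over 40 reactions that we have computed ourselves, each with a path that joins its two ends; each is, as drawn, a [2+2] cycloaddition of a ketene with a carbonyl compound to a beta-lactone; all of them pair a monosubstituted ketene with an aromatic aldehyde. A barrier counts from the separated molecules; all energies are electronic, at ωB97M-V/def2-TZVP//B3LYP-D3(BJ)/def2-SVP in the gas phase. On the card the middle eight tenths of the barriers run from 12.4 kcal/mol to 24.0 kcal/mol, around a median of 19.0 kcal/mol. How far such an estimate carries, the members show: left out in turn and given the median of the others, they are missed by 3.7 kcal/mol on the mean; for 30% of them the estimate lies within two kcal/mol. This reaction's own estimate, made without it, is 19.0 kcal/mol. Its calculated barrier is 22.7 kcal/mol. Among the card's barriers this one lies inside the span that holds eight of ten. At 3.7 kcal/mol too low, the estimate's miss is about as large as the card's mean error of 3.7 kcal/mol. At the saddle point, C3-C5: between 2.45 Å and 2.60 Å in eight of ten of the card's reactions, 2.54 Å by the card's estimate, 2.55 Å in the calculation; C9-O7: between 1.62 Å and 1.78 Å in eight of ten of the card's reactions, 1.70 Å by the card's estimate, 1.64 Å in the calculation. The saddle point is early, judged by how far the bond changes have come.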